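Let us begin with what the forecaster could see, and what stayed hidden. It had the two drawn structures, the list of bonds that change, and the questions put to it. It had no energy, no optimised geometry and no bond order. You are in the same position for the next few minutes.

Look at the reactant, `CO[C@@H]1[C@@H:4]2[CH2:2][CH2:6][C@H:9]12`. A three-membered ring and a four-membered ring share the bond C9-C4, and the carbon that carries the methoxy group bridges C9 and C4. The other bridge is made of the two methylene carbons C2 and C6. Now look at the product, `COC([CH:4]=[CH2:2])[CH:9]=[CH2:6]`. What has to happen? C9-C4 breaks and C6-C2 breaks. C9-C6 rises to a double bond, and C2-C4 rises to a double bond. The methoxy-bearing carbon keeps both of its carbon neighbours and ends up between two vinyl groups. The four reacting atoms are the four-membered ring of the reactant itself.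

How did the forecaster go from there? It reasoned that an even, symmetric opening of the four-membered ring should be disfavoured by orbital symmetry. The forecaster expected the shared bond to be the weakest one in the molecule, so that its stretch at the saddle point should be the greater of the two. The forecaster pictured radical-like centres at C9 and C4, and it thought that C6-C2 would be stretched only moderately by then. On the barrier, the forecaster argued that the energy stored in the bicycle should keep the cost under that of an ordinary four-membered ring fragmentation. It also thought that the oxygen next to the developing centres could take a little off. Cutting two single bonds against only partial payback from the new double bonds would still be expensive, the forecaster judged. With both breaking bonds partly gone and both double bonds partly made, the forecaster concluded that the transition state would be central.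

Now to the calculation, and geometry comes before energy. Start with the shared bond. The optimised structures show C9-C4 measuring 1.55 Å at the reactant end of the path and C9-C4 measuring 2.01 Å at the transition state. On that distance, the forecast of 2.35 Å for C9-C4 is 0.34 Å longer than the calculated value. And the bond between the two methylene carbons? Here you find C6-C2 measuring 1.56 Å at the reactant end of the path and C6-C2 measuring 2.07 Å at the transition state. The forecast of 2.05 Å for C6-C2 is 0.02 Å shorter than the calculated value and counts as a hit.

Distances are one ruler; bond orders are another. A word on definitions: bond orders are Wiberg bond orders in the IAO basis and charges are IAO charges, at B3LYP-D3(BJ)/def2-SVP. By that ruler, C9-C4 stands at 76% of its change in bond order at the transition state, and C6-C2 stands at 62% of its change in bond order. For the pair, the two breaking bonds have made 69% of their change in bond order on average. The two bonds on their way to double bonds appear as C9-C6 with a bond order of 1.19 and C2-C4 with a bond order of 1.06. Where along the path does that put the saddle point? The blind forecast that the transition state would be central does not hold: the saddle point is late.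

How high is the climb? You need a convention before any energy is named: what follows is electronic energy at ωB97M-V/def2-TZVP on geometries from B3LYP-D3(BJ)/def2-SVP in the gas phase wherever nothing else is named, with each barrier counted from the minimum at the reactant end of the path. The two ends of the path are separated by a -4.0 kcal/mol reaction energy in electronic energy between the minima at the two ends of the path at ωB97M-V/def2-TZVP//B3LYP-D3(BJ)/def2-SVP in the gas phase. Between them the saddle point stands at a barrier of 82.8 kcal/mol in electronic energy above the minimum at the reactant end of the path at ωB97M-V/def2-TZVP//B3LYP-D3(BJ)/def2-SVP in the gas phase. Set against that number, the blind forecast of 42.0 kcal/mol for the barrier in electronic energy above the minimum at the reactant end of the path at ωB97M-V/def2-TZVP//B3LYP-D3(BJ)/def2-SVP in the gas phase lies 40.8 kcal/mol under the calculated value.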